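`Fc1cc(F)cc([C:5]2=[CH:2][C@@H:1]3O[C@H:7]2[CH:8]=[CH:6]3)c1>>Fc1cc(F)cc([C:5]#[CH:2])c1.o1[cH:1][cH:6][cH:8][cH:7]1`

`COC(=O)C[C:5]1=[CH:2][C@@H:1]2O[C@H:7]1[CH:8]=[CH:6]2>>COC(=O)C[C:5]#[CH:2].o1[cH:1][cH:6][cH:8][cH:7]1`

Taken from left to right as drawn, the one reaction is a retro-Diels-Alder loss of an alkyne from a 7-oxanorbornadiene to a furan and so is the other.

The 3,5-difluorophenyl member and the (methoxycarbonyl)methyl member share one skeleton on the left-hand side: a six-membered carbon ring of C1, C2, C5, C7, C8 and C6, with an oxygen bridging C1 and C7. They also share the furan on the right-hand side, which stands beside a terminal alkyne made of C5 and C2.

Two ring bonds are gone on the right: C1-C2 and C7-C5 break. The pieces on that side are C5 with C2, and the four carbons C1, C6, C8 and C7, which the oxygen holds in the five-membered furan ring. Every bond on the right joins atoms that are already joined on the left. C5-C2, a double bond on the left, rises to a triple bond. C6-C8 drops to a single bond, and C1-C6 and C8-C7 each rise to a double bond.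

The one group that changes stands directly on C5, an atom whose bonds change. In the 3,5-difluorophenyl member, C5 carries a phenyl ring, with a fluorine on each of its two meta carbons. In the (methoxycarbonyl)methyl member, C5 carries a methylene carbon, and that carbon bears the methyl ester group. On the left-hand side, the group stands on an alkene carbon bonded to C2 and C7. On the right-hand side, it stands on an alkyne carbon bonded to C2.

Only the kind of energy changes; level and medium stay B3LYP-D3(BJ)/def2-SVP and the gas phase; a difference of 1.0 kcal/mol or less is too close to call; above that, the lower reaction energy is the more negative or less positive one; both reaction energies are defined alike: the difference between the separate, relaxed molecules of the two sides, with the left-hand side subtracted; reactants and products keep the structures optimised at B3LYP-D3(BJ)/def2-SVP, where their harmonic frequencies are computed as well; free energy is meant at 298.15 K, with each molecule as an ideal gas at 1 atm; one molecule ends as two in both reactions: translation and rotation are gained at the cost of vibration, a gain of entropy that the free energy counts and the electronic energy does not.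

The 3,5-difluorophenyl member has a reaction energy of 13.0 kcal/mol in electronic energy, the (methoxycarbonyl)methyl member one of 14.5 kcal/mol; the two differ by 1.5 kcal/mol, with the 3,5-difluorophenyl member the lower.

The 3,5-difluorophenyl member's reaction energy in free energy amounts to -2.9 kcal/mol, the (methoxycarbonyl)methyl member's to -2.3 kcal/mol; neither is named as the lower, since 0.6 kcal/mol is too close to call.

On paper, the (methoxycarbonyl)methyl member's reaction forwards and the 3,5-difluorophenyl member's backwards add up to an exchange, whose energy is the (methoxycarbonyl)methyl member's reaction energy less the 3,5-difluorophenyl member's.

From electronic energy to free energy, -15.9 kcal/mol is the shift of the 3,5-difluorophenyl member's reaction energy and -16.8 kcal/mol that of the (methoxycarbonyl)methyl member's; the difference was +1.5 kcal/mol and becomes +0.6 kcal/mol: a change of 0.9 kcal/mol.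

In this class, where 202 pairs of 157 reactions are counted, one reaction energy shifts by 15.3 kcal/mol and a pair's difference by 0.3 kcal/mol (median sizes); in eight pairs out of ten the difference changes by 1.3 kcal/mol at most; of 108 pairs with a lower member in electronic energy, that member is still the lower in free energy in 94, the other one in none, and the call is too close in 14; this pair was itself counted.

If the pair is a new one of this class, the difference in free energy can be put equal to the one in electronic energy, a rule that is off by 1.3 kcal/mol or less eight times out of ten; of the 108 ranked pairs the ranking survives in 94; one reaction energy alone shifts by 15.3 kcal/mol in the median, at least double the 0.3 kcal/mol of a difference; the counts compare one setting with the other and give no verdict on the harmonic treatment.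

Held against that rule, this pair's difference changes by 0.9 kcal/mol, within the rule's 1.3 kcal/mol; the 3,5-difluorophenyl member lies lower in electronic energy, while in free energy no lower member can be named.

How often such an estimate holds was counted on some computed cases of the class; for further cases it may hold less often.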